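`FC(F)(F)OC[C@@:1]1([Cl:5])[N:9]=[N:4]1>>FC(F)(F)OC[C:1][Cl:5].[N:9]#[N:4]`

`CC[C@@:1]1([Cl:5])[N:9]=[N:4]1>>CC[C:1][Cl:5].[N:9]#[N:4]`

As drawn, from left to right, either reaction is a loss of dinitrogen from a diazirine to a carbene.

The trifluoromethoxy member and the methyl member share the same reacting core: a three-membered diazirine ring of C1, N9 and N4, with the chlorine Cl5 on C1 and a methylene carbon as the other substituent on C1. C1 is the one carbon in the ring, and the two nitrogens are joined to each other by a double bond. In both reactions two bonds break, C1-N9 and C1-N4, and none forms. N9 and N4 leave as one unit, and the bond between them, double in the ring, is a triple bond in the product. Cl5 stays on C1. The one change is in the side chain. In the trifluoromethoxy member the methylene carbon carries the trifluoromethoxy group, joined through its oxygen. In the methyl member the same carbon carries a methyl group, which makes the side chain an ethyl group. Either group sits on the carbon next to C1, two bonds from that reacting atom, and neither group has a bond that breaks as drawn. The products are dinitrogen and a carbene, in which C1 keeps two substituents, Cl5 and the side chain.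

Gaps of 1.0 kcal/mol or less are left uncalled; a barrier means, for both members, the height above the reactant at its lowest located minimum; each structure is optimised at B3LYP-D3(BJ)/def2-SVP, and the harmonic frequencies are computed on it at the same level; the barriers are told at B3LYP-D3(BJ)/def2-SVP, in the gas phase, all of them; to get the zero-point-corrected energy, the harmonic vibrations' zero-point energy is added to the electronic energy.

In electronic energy the barrier is 31.8 kcal/mol for the trifluoromethoxy member and 34.2 kcal/mol for the methyl member, a gap of 2.4 kcal/mol with the trifluoromethoxy member as the lower.

The trifluoromethoxy member's barrier stands at 29.5 kcal/mol and the methyl member's at 31.9 kcal/mol in the zero-point-corrected energy; between the two lies a gap of 2.4 kcal/mol, the trifluoromethoxy member being the lower.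

The trifluoromethoxy member's barrier moves by -2.3 kcal/mol from electronic energy to the zero-point-corrected energy, the methyl member's by -2.3 kcal/mol: taken as the methyl member's barrier less the trifluoromethoxy member's, the gap is +2.4 kcal/mol before the change and after, no move to the tenth.

Among 102 counted pairs that 78 reactions of the class form, 2.3 kcal/mol is the median size of a barrier's move and 0.1 kcal/mol that of a gap's; eight of ten gaps move by 0.2 kcal/mol or less; among the 60 pairs with a called gap in electronic energy the order is the same in the zero-point-corrected energy for 58, the other way round for none and too close to call for 2; this pair is among those counted.

Turning to a further pair of the class, the estimate of the gap in the zero-point-corrected energy is the gap in electronic energy, to within 0.2 kcal/mol in eight cases of ten; a barrier by itself moves by 2.3 kcal/mol in the median, at least twice as far as a gap (0.1 kcal/mol); the 0.2 kcal/mol comes from the spread of the gaps' moves and holds nothing of the error of the harmonic treatment.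

Worked on this pair: a move of 0.0 kcal/mol, within the 0.2 kcal/mol that eight of ten keep; the pair's order holds: the trifluoromethoxy member has the lower barrier in electronic energy and in the zero-point-corrected energy.

How often such an estimate holds was counted on some computed cases of the class; for further cases it may hold less often.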